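The reactant `C[c:5]1[o:3][c:1](=O)o[c:9]1C` is a ring of five atoms. C5 and C9 are joined to each other, each carries a methyl group, and each is bonded to a ring oxygen. C1 sits between the two ring oxygens and carries a carbonyl oxygen outside the ring. O3 links C1 to C5.

What has to happen to reach `C[C:5](=[O:3])[C:9]1(C)O[C:1]1=O`? C1-O3 breaks and C1-C9 forms. C5-O3 rises to a double bond, and C9-C5 drops to a single bond. C9, C1 and the other ring oxygen end up in a ring of three atoms, and C5 with O3 hangs on C9 as a ketone group. The reacting atoms C1, O3, C5 and C9 form a ring of four atoms at the transition state.

What would one expect from the drawing alone? The forecaster reasoned that the reactant is a stabilised, delocalised ring and that the small lactone ring of the product should cost a great deal of energy. It reasoned that the step should therefore run strongly uphill and that the transition state would be late. The forecaster argued that C1 must loosen from O3 before C9 could swing in to bond it. The forecaster pictured no intermediate, so the path was expected to run in one stage. The forecaster judged that the methyl groups would help only weakly, and it expected a high barrier on those grounds.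

Two conventions come before the numbers. For the energies, what follows is electronic energy at B3LYP-D3(BJ)/def2-SVP in the gas phase wherever nothing else is named, with each barrier counted from the minimum at the reactant end of the path. For the bonds, by bond order is meant the Wiberg bond order in the IAO basis.

Where do the four atoms stand at the start of the stretch? The things to look at are the distance from C1 to C9 across the ring and the bond from C1 to O3. The calculation gives this for the molecule there: 1% into the stretch of the path in which the bonds change, the electronic energy at B3LYP-D3(BJ)/def2-SVP in the gas phase stands at 25.9 kcal/mol above the minimum at the reactant end of the path; C1-C9 is 2.12 Å long (bond order 0.01), C1-O3 is 1.44 Å long (0.92).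

The next place to look is beyond the top, with the same two contacts in view. According to the calculation, 73% into that stretch the energy stands at 63.0 kcal/mol; C1-C9 is 1.76 Å long (bond order 0.54), C1-O3 is 2.13 Å long (0.16).

Do the two bonds change one after the other? On the sequence, the blind forecast that C1-O3 would change before C1-C9 along the path holds: along the path C1-C9 lags behind C1-O3.

Does any resting place interrupt the path? On its shape, the forecast that the path would run in one stage holds: the path runs in one stage.

Where does the top lie? The calculation finds that the transition state comes at 60% of the stretch of the path in which the bonds change. On its position, the blind forecast that the transition state would be late does not hold: judged by how far the bond changes have come, the transition state is central.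

How high is the top? The calculation gives a barrier of 66.4 kcal/mol in electronic energy above the minimum at the reactant end of the path at B3LYP-D3(BJ)/def2-SVP in the gas phase. On the same geometries it gives a barrier of 66.6 kcal/mol in electronic energy above the minimum at the reactant end of the path at ωB97M-V/def2-TZVP//B3LYP-D3(BJ)/def2-SVP in the gas phase. On the height, the blind forecast of 55.0 kcal/mol for the barrier in electronic energy above the minimum at the reactant end of the path at B3LYP-D3(BJ)/def2-SVP in the gas phase came out 11.4 kcal/mol too low.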